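Let us begin with what stands on the board, `[H]/N=[CH:2]\[C@@H:9](N)[C@H:3](C)[CH:6]=O`. C9 carries the amino group and sits between C2 and C3. C2 is the imine carbon, with its nitrogen and a hydrogen. C3 carries a methyl group and the formyl carbon C6, which holds the aldehyde oxygen. The chain therefore runs C2, C9, C3, C6, and these four atoms make up the ring of the transition state.

The products are `C/[CH:3]=[CH:9]/N` and `[H]/N=[CH:2]\[CH:6]=O`. Reading one side against the other, C6-C2 forms, C9-C2 breaks and C3-C6 breaks. C9-C3 rises to a double bond, with the amino group on one end and the methyl group on the other. The imine carbon and the formyl carbon leave joined to each other.

What would one expect with only these drawings in hand? The forecaster reasoned that two carbon-carbon bonds must be given up against one new one and one pi bond, all within a four-membered arrangement, and so it expected a high barrier. The forecaster thought that the migrating carbon C6 would have to come away from C3 in order to reach C2, so that C3-C6 should stretch and C6-C2 should close only then. The forecaster pictured the cleavage at C9-C2 and the making of the enamine as coming on the far side of the crest. It reasoned that the reorganization would be advanced at the saddle, so the transition state should be late. The forecaster held that migration and then fragmentation would give the path two stages through a single transition state.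

Now we walk the path. We write two conventions on the board: barriers are counted from the minimum at the reactant end of the path; unless something else is named they are given in electronic energy, in the gas phase, at B3LYP-D3(BJ)/def2-SVP, and by bond order is meant the Wiberg bond order in the IAO basis.

We look at the three single bonds near the reactant end and ask where each stands. The calculation gives that at 3% of the stretch of the path in which the bonds change the electronic energy at B3LYP-D3(BJ)/def2-SVP in the gas phase is 24.3 kcal/mol above the minimum at the reactant end of the path, with C6-C2 at 2.36 Å (bond order 0.04), C9-C2 at 1.71 Å (0.86), C3-C6 at 1.51 Å (0.96).

Where does the crest lie? In the calculation, the transition state comes at 44% of the stretch of the path in which the bonds change. Its height comes out as a barrier of 56.1 kcal/mol in electronic energy above the minimum at the reactant end of the path at B3LYP-D3(BJ)/def2-SVP in the gas phase. Beside it we write a barrier of 60.6 kcal/mol in electronic energy above the minimum at the reactant end of the path at ωB97M-V/def2-TZVP//B3LYP-D3(BJ)/def2-SVP in the gas phase. On the height, the blind forecast of 52.0 kcal/mol for the barrier in electronic energy above the minimum at the reactant end of the path at B3LYP-D3(BJ)/def2-SVP in the gas phase came out 4.1 kcal/mol too low.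

What do the same three bonds look like just beyond the crest? The thing to watch is the link of C6 to each of its two partners, and what remains between C9 and C2. The calculation gives that at 49% of the stretch of the path in which the bonds change the electronic energy at B3LYP-D3(BJ)/def2-SVP in the gas phase is 55.4 kcal/mol above the minimum at the reactant end of the path, with C6-C2 at 1.78 Å (bond order 0.65), C9-C2 at 2.28 Å (0.17), C3-C6 at 1.60 Å (0.82).

Do the bonds go one by one? Here we mark where each passes its midpoint: C9-C2 reaches half of its change at 30% of the stretch of the path in which the bonds change, and C6-C2 reaches half of its change at 42% of that stretch. For the bond that holds the formyl carbon to the chain, C3-C6 reaches half of its change at 71% of that stretch. The forecast that the cleavage at C9-C2 would come on the far side of the crest does not hold: that bond passes its midpoint before the transition state. As for the two breaking bonds, along the path C9-C2 changes before C3-C6. On the sequence at the migrating carbon: the blind forecast that C3-C6 would change before C6-C2 along the path does not hold: along the path C3-C6 lags behind C6-C2.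

On the place of the saddle: the forecast that the transition state would be late does not hold: judged by how far the bond changes have come, the transition state is central.

On the shape of the path as a whole: the forecast that the path would run in two stages does not hold: the path runs in one stage.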